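`CO[C:7]1=[C:1](c2ccncc2)[CH2:5][O:8][C:2](=O)[CH2:4]1`

The six-membered ring of this cyclic ester carries a methoxy group on C7 and a pyridyl ring on C1, the two ends of its double bond. C5 is a methylene carbon bonded to C1 and to the ring oxygen O8. C4 is a methylene carbon bonded to C7 and to the carbonyl carbon C2. The step as drawn is `CO[C:7]1=[C:1](c2ccncc2)[CH2:5][O:8][C:2](=O)[CH2:4]1>>CO[C:7]([C:1](c1ccncc1)=[CH2:5])=[CH2:4].O=[C:2]=[O:8]`. The step drawn here, read from left to right, is a retro-hetero-Diels-Alder loss of carbon dioxide from a 3,6-dihydro-2-pyranone to a diene. Two bonds break, C4-C2 and C5-O8. C4-C7, C1-C5 and O8-C2 rise to double bonds, and C7-C1 drops to a single bond.

From these structures one would expect a single transition state with no intermediate, both breaking bonds lengthening in one stage. The forecaster reasoned that C5-O8 was the weaker and more polar of the two. Positive character at C5 should spread into the developing allyl system and, the forecaster mistakenly thought, onto the pyridyl ring, which in fact sits on C1, the middle carbon of that system, where it cannot share the charge. The departing O8 should accept charge readily as part of a carboxylate-like fragment. Negative character at C4 would gain little stabilisation from the methoxy group on C7, so C5-O8 should stretch first and be further along at the transition state, with C4-C2 following. The forecaster reasoned that the diene would be gained only late and that conjugation with the methoxy and pyridyl groups would lower the barrier somewhat. The forecaster pictured a central transition state, with the diene not yet in conjugation.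

For the calculation, energies are given in electronic energy at B3LYP-D3(BJ)/def2-SVP in the gas phase, unless something else is named, and a barrier is counted from the minimum at the reactant end of the path. Likewise, the charges are IAO charges and the bond orders are of Wiberg's kind, in the IAO basis. The atoms to watch are C4 and C2, then C5 and O8. 4% into the stretch of the path in which the bonds change, the electronic energy at B3LYP-D3(BJ)/def2-SVP in the gas phase stands at 13.3 kcal/mol above the minimum at the reactant end of the path; C4-C2 is 1.53 Å long (bond order 0.93), C5-O8 is 1.61 Å long (0.82).

Where does the transition state lie? The transition state lies at 48% of the stretch of the path in which the bonds change. The climb to it comes out as a barrier in electronic energy above the minimum at the reactant end of the path at ωB97M-V/def2-TZVP//B3LYP-D3(BJ)/def2-SVP in the gas phase that comes to 35.0 kcal/mol. Beside it stands a barrier in electronic energy above the minimum at the reactant end of the path at B3LYP-D3(BJ)/def2-SVP in the gas phase that comes to 31.8 kcal/mol. The blind forecast of 38.0 kcal/mol for the barrier in electronic energy above the minimum at the reactant end of the path at B3LYP-D3(BJ)/def2-SVP in the gas phase lies 6.2 kcal/mol over the calculated value.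

How far have the bond changes come at this saddle point? The blind forecast that the transition state would be central holds: judged by how far the bond changes have come at the transition state, 48% on average (under 40% early, over 60% late), the transition state is central; the per cent of the stretch says where it lies on the way, which is another measure.

Do C5-O8 and C4-C2 change together or one after the other? The blind forecast that C5-O8 would change before C4-C2 along the path holds: along the path C4-C2 lags behind C5-O8. C5-O8 reaches half of its change at 34% of the stretch of the path in which the bonds change, and C4-C2 reaches half of its change at 65% of that stretch. At the transition state, C5-O8 is further along than C4-C2. On the shape of the path, the blind forecast that the path would run in one stage holds: along the path the bonds change in one stage.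

Then C4 and C2 are again the atoms to watch, with C5 and O8 beside them. 74% into the stretch of the path in which the bonds change, the electronic energy at B3LYP-D3(BJ)/def2-SVP in the gas phase stands at 25.3 kcal/mol above the minimum at the reactant end of the path; C4-C2 is 1.98 Å long (bond order 0.35), C5-O8 is 2.46 Å long (0.06). The point at 74% of that stretch is not the path's end: its energy stands 26.9 kcal/mol above the minimum at the product end of the path. The step has a -1.6 kcal/mol reaction energy in electronic energy between the minima at the two ends of the path at B3LYP-D3(BJ)/def2-SVP in the gas phase.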